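The forecaster could see the structures, the bonds that change, the level and the medium; it could not see a single number of the calculation. The reaction as drawn is `C/[CH:6]=[CH:7]/[CH:3]=[CH:2]/Cl.Fc1c(F)c(F)c(C[CH:9]=[O:4])c(F)c1F>>C[C@@H:6]1[CH:7]=[CH:3][C@H:2](Cl)[C@H:9](Cc2c(F)c(F)c(F)c(F)c2F)[O:4]1`. As drawn, from left to right, this step is a hetero-Diels-Alder reaction of a diene with a heterodienophile. Partner A is `C/[CH:6]=[CH:7]/[CH:3]=[CH:2]/Cl`, which bears C2, C3, C6 and C7, and partner B is `[O:4]=[CH:9]Cc1c(F)c(F)c(F)c(F)c1F`, which bears O4 and C9.

What must happen to the atoms? Two new bonds must form, C2-C9 and C6-O4. C3-C7 rises to a double bond, while C2-C3, C7-C6 and C9-O4 each drop to a single bond. The product is a six-membered ring that holds one oxygen. In that ring, C2 carries the chlorine, C6 carries the methyl group, and C9 carries the methylene group that leads to the pentafluorophenyl ring.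

How hard should this step be? The forecaster reasoned that the carbonyl group of an unactivated aldehyde would be a poor partner here, and that the step would be sluggish. It reasoned that the chlorine on C2 would do little for the attack of C2 on C9. It expected the methyl group on C6 to donate modestly, and the fluorinated ring should make C9 somewhat more electrophilic. The forecaster argued that combining two molecules would add an entropic cost to the free-energy barrier.

What should the saddle point look like? The forecaster expected the carbon-carbon bond to form ahead of the carbon-oxygen bond, so C2-C9 should be the shorter of the two. The forecaster inferred that both bonds would still be long, and that the saddle point would be neither very early nor late. It concluded that the transition state would be central.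

Where do the forming bonds stand in the calculation? The optimised structure has C2-C9 at 2.04 Å at the transition state. The forecast of 2.10 Å for C2-C9 is 0.06 Å longer than the calculated value and counts as a hit. The second forming bond appears as C6-O4 at 2.01 Å. The forecast of 2.32 Å for C6-O4 is 0.31 Å longer than the calculated value. The finished ring has C2-C9 at 1.54 Å at the product end of the path and C6-O4 at 1.43 Å.

How many stages does the path have? The path has a single stage.

How far have the bonds come at the saddle point? Charges are IAO charges and bond orders are Wiberg bond orders in the IAO basis, at B3LYP-D3(BJ)/def2-SVP. The two new links carry a bond order of 0.47 for C2-C9 at the transition state and a bond order of 0.36 for C6-O4. Along the carbon chain of partner A stand a bond order of 1.46 for C3-C7, a bond order of 1.35 for C2-C3 and a bond order of 1.40 for C7-C6. The aldehyde's own bond shows a bond order of 1.42 for C9-O4. C2-C9 stands at 49% of its change in bond order, and C6-O4 stands at 38% of its change in bond order. The two forming bonds have made 43% of their change in bond order on average, with a synchronicity of 0.87 at the transition state. The blind forecast that the transition state would be central holds: the transition state is central.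

Which way does charge move on the way up? Partner A has given up 0.20 e of charge at the transition state, and partner B has taken up 0.20 e of charge at the transition state. The oxygen of the aldehyde shows O4 with a charge of -0.37 e at the reactant end of the path and O4 with a charge of -0.46 e at the transition state. Its new partner atom shows C6 with a charge of -0.10 e at the reactant end of the path and C6 with a charge of 0.04 e at the transition state. In the separated molecules, the gap from the HOMO of partner B to the LUMO of partner A at B3LYP-D3(BJ)/def2-SVP, 6.3 eV, is larger than the gap from the HOMO of partner A to the LUMO of partner B at B3LYP-D3(BJ)/def2-SVP, 4.7 eV.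

What does it cost to bring the two molecules into this shape? The setting, unless another is named: free energy (low modes after Grimme, 1 M), M06-2X/def2-TZVP//B3LYP-D3(BJ)/def2-SVP, the gas phase, with a barrier measured from the separated molecules. Taking the partners one at a time, the electronic distortion energy of partner B at B3LYP-D3(BJ)/def2-SVP in the gas phase, 16.1 kcal/mol, is smaller than that of partner A, 28.1 kcal/mol. The 28.1 kcal/mol of electronic energy to distort partner A, the 16.1 kcal/mol of electronic energy to distort partner B and the electronic interaction energy of -30.0 kcal/mol between them add up to the barrier of 14.2 kcal/mol in electronic energy above the separated molecules at B3LYP-D3(BJ)/def2-SVP in the gas phase.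

What is the balance of the whole step? The calculation arrives at a reaction energy of -10.4 kcal/mol at M06-2X/def2-TZVP//B3LYP-D3(BJ)/def2-SVP in the gas phase, in free energy (low modes after Grimme, 1 M), between the separate, relaxed molecules of the two sides.

How high, finally, is the barrier? Level after level on the same structures (the saddle point and the minima on both sides, from B3LYP-D3(BJ)/def2-SVP), the barrier in free energy (low modes after Grimme, 1 M) above the separated molecules in the gas phase reads 29.9 kcal/mol at B3LYP-D3(BJ)/def2-SVP, 42.9 kcal/mol at B3LYP/6-31G(d), 33.2 kcal/mol at M06-2X/6-31G(d), 36.5 kcal/mol at ωB97M-V/def2-TZVP and 37.3 kcal/mol at M06-2X/def2-TZVP. The blind forecast of 28.5 kcal/mol for the barrier in free energy (low modes after Grimme, 1 M) above the separated molecules at M06-2X/def2-TZVP//B3LYP-D3(BJ)/def2-SVP in the gas phase lies 8.8 kcal/mol under the calculated value.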